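`CO[B:5](OC)[CH2:9][CH:3]=[CH2:2].FC(F)C[CH:4]=[O:7]`

The ring of atoms in which the bonds change has six members, B5, C9, C3, C2, C4 and O7, and at the saddle point it has the boat shape; its atoms come from the two molecules of `CO[B:5](OC)[CH2:9][CH:3]=[CH2:2].FC(F)C[CH:4]=[O:7]>>CO[B:5](OC)[O:7][C@@H:4](CC(F)F)[CH2:2][CH:3]=[CH2:9]`. The first molecule is an allyl boronate ester: boron B5 carries two methoxy groups and the allyl group through C9. In that group C9 is a methylene carbon joined to C3, a carbon with one hydrogen, and C3 is double-bonded to the terminal methylene carbon C2. The second molecule is an aldehyde: C4 is double-bonded to O7 and bears one hydrogen and a methylene group, and that methylene group carries a difluoromethyl group. Between the two molecules, C2-C4 forms at one side of the ring, B5-O7 forms at the other, and C9-B5 breaks. Within the allyl chain, C3-C9 rises to a double bond and C2-C3 drops to a single bond, and in the aldehyde unit O7-C4 drops to a single bond. The product is a borate ester with no ring: C4, now a stereocentre, bears the new bond to C2, O7 bears the new bond to B5, and C9 ends the chain as a terminal methylene carbon. 37 reactions that we have computed ourselves make up a card (the numbers of one class's reactions, counted together) of this reaction's class: each is, as drawn, an allylboration of an aldehyde; without exception they pair 2-allyl-1,3,2-dioxaborolane with an aliphatic aldehyde, or a dimethyl allylic boronate with an aliphatic aldehyde or oxazole-2-carbaldehyde; the card takes, of each reaction, the path that passes through a boat-shaped saddle point. The setting: electronic energy, ωB97M-V/def2-TZVP//B3LYP-D3(BJ)/def2-SVP, the gas phase; a barrier is measured from the separated molecules. On the card the middle eight tenths of the barriers run from 9.1 kcal/mol to 14.3 kcal/mol, around a median of 11.7 kcal/mol. On its own members, one left out at a time, the card's estimate errs by 1.8 kcal/mol on the mean and stays within two kcal/mol for 62% of them. The other members' median gives this reaction 11.7 kcal/mol. This reaction's calculated barrier is 12.5 kcal/mol. This barrier lies inside the span in which eight of ten of the card's barriers lie. The estimate missed by 0.8 kcal/mol, too low; that is smaller than the card's mean error of 1.8 kcal/mol. At the saddle point, for C2-C4 the card's middle eight tenths run from 2.22 Å to 2.38 Å, the card's estimate is 2.27 Å, the calculated length 2.33 Å; for B5-O7 the card's middle eight tenths run from 1.52 Å to 1.62 Å, the card's estimate is 1.56 Å, the calculated length 1.59 Å; for C9-B5 the card's middle eight tenths run from 1.72 Å to 1.81 Å, the card's estimate is 1.77 Å, the calculated length 1.77 Å.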